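Note to self: start with the groups on the reacting atoms, as drawn in `C[C:3]#[N+:4][CH2-:1].C[C:8]#[C:7]Br>>C[C:3]1=[N:4][CH2:1][C:8](C)=[C:7]1Br`. As drawn, from left to right, this step is a 1,3-dipolar cycloaddition of a nitrile ylide to an alkyne.

The ylide is a short chain: a methyl group on C3, then N4, then C1 at the other end. C3 is triply bonded to N4, and N4 bears the formal positive charge. C1 is a methylene end with two hydrogens and the formal negative charge. So the two formal charges sit on neighbouring atoms, and the two chain ends open to new bonds are C3 and C1.

In the alkyne, C7 and C8 are joined by the triple bond. C7 bears the bromine and C8 bears a methyl group, so each alkyne carbon carries one substituent, a different one on each. The only hydrogens on any reacting atom are the two on C1.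

Now the pairing in the drawing. C3-C7 forms, joining the methyl-bearing carbon of the ylide to the bromine-bearing carbon of the alkyne. C1-C8 forms, joining the methylene end to the methyl-bearing carbon of the alkyne. C7-C8 drops to a double bond. Two bonds form and none breaks, and every atom of both molecules ends up in the product.

What is new in the product is a five-membered ring with one nitrogen in it and no formal charges. In that ring, C3 bears its methyl group and a double bond to N4, C1 is a ring methylene, C8 bears its methyl group and C7 bears the bromine.

Counted from the separated molecules; in this class two molecules meet at the saddle point; all at B3LYP-D3(BJ)/def2-SVP in the gas phase, the geometries and harmonic frequencies too. The energy that vibrations keep at absolute zero, the zero-point energy, differs between starting point and saddle point: that difference is added. The barrier goes from 6.1 kcal/mol in electronic energy to 6.7 kcal/mol with zero-point energy: by +0.6 kcal/mol. 31 reactions counted for the class: a median correction of +0.7 kcal/mol, four in five between +0.4 kcal/mol and +1.1 kcal/mol. Among these reactions a correction of +0.7 kcal/mol brought the electronic barrier to the one with zero-point energy, within a margin of 0.4 kcal/mol, in at least four cases in five. 6.1 kcal/mol plus 0.7 kcal/mol makes 6.8 kcal/mol; computed: 6.7 kcal/mol; the gap, 0.1 kcal/mol, lies inside the margin.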